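`CC(C)/[CH:8]=[S+:7]/[O-:5].CC/[CH:1]=[CH:3]/C>>CC[C@H:1]1[C@@H:8](C(C)C)[S:7][O:5][C@@H:3]1C`

`CC(C)/[CH:8]=[S+:7]/[O-:5].C/[CH:3]=[CH:1]/C(F)(F)F>>CC(C)[C@H:8]1[S:7][O:5][C@H:3](C)[C@H:1]1C(F)(F)F`

The pair shown is made of two reactions of a single class: from left to right as drawn, a 1,3-dipolar cycloaddition of a sulfine (a thiocarbonyl oxide) to an alkene each time.

One group separates the two structures: C1 of the alkene carries an ethyl group in the ethyl member and a trifluoromethyl group in the trifluoromethyl member. On the left-hand side of each reaction stand two separate molecules. One is the sulfine, the same in both members, with a double bond between C8 and S7, a positive formal charge on S7, and a negative formal charge on O5, which is bonded to S7. The other is the alkene, with its double bond between C1 and C3. On the right-hand side of each reaction stands one neutral molecule, a five-membered ring of C1, C8, S7, O5 and C3. This ring has two bonds that the left-hand side lacks: C8-C1 and O5-C3. C8-S7 drops to a single bond, C1-C3 drops to a single bond, and the formal charges on S7 and O5 are gone. In both members the changed group sits directly on C1, one of the atoms whose bonds change, on the left-hand side and on the right-hand side. On the right-hand side its own carbon lies outside the ring.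

Only the level changes; the reaction energies stay electronic and in the gas phase; two reaction energies within 1.0 kcal/mol of each other are too close to call; otherwise the more negative one is named as the lower; right-hand side less left-hand side, taken between the separate, relaxed molecules of the two sides: that is either member's reaction energy; the structures of reactants and products were optimised once, at B3LYP-D3(BJ)/def2-SVP, and both levels use them.

The ethyl member's reaction energy at B3LYP-D3(BJ)/def2-SVP amounts to -43.7 kcal/mol, the trifluoromethyl member's to -42.0 kcal/mol; the ethyl member's reaction energy is the lower of the two, by 1.7 kcal/mol.

At B3LYP-D3(BJ)/def2-TZVP the reaction energy of the ethyl member is -25.1 kcal/mol and that of the trifluoromethyl member -21.5 kcal/mol; the ethyl member's reaction energy is the lower of the two, by 3.6 kcal/mol.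

The difference, the trifluoromethyl member's reaction energy less the ethyl member's, is what a formal exchange would cost or give: the trifluoromethyl member's reaction forwards together with the ethyl member's backwards.

Putting B3LYP-D3(BJ)/def2-TZVP in place of B3LYP-D3(BJ)/def2-SVP shifts the ethyl member's reaction energy by +18.6 kcal/mol and the trifluoromethyl member's by +20.5 kcal/mol; the difference between the two changes by 1.9 kcal/mol, from +1.7 kcal/mol to +3.6 kcal/mol.

In this class, where 480 pairs of 376 reactions are counted, by size, reaction energies shift by 18.3 kcal/mol in the median and differences change by 0.6 kcal/mol; eight in ten differences change by no more than 1.5 kcal/mol; a lower member can be named at B3LYP-D3(BJ)/def2-SVP in 374 pairs: at B3LYP-D3(BJ)/def2-TZVP the same member is lower in 329, the other in 2, and the call is too close in 43; that count includes this pair.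

For one more pair from the class, the difference at B3LYP-D3(BJ)/def2-SVP serves as the estimate at B3LYP-D3(BJ)/def2-TZVP, to within 1.5 kcal/mol eight times out of ten; the ranking is kept in 329 of 374 ranked pairs; the 0.6 kcal/mol of a difference compares with 18.3 kcal/mol for a reaction energy on its own: at least double; whether either level is right in itself, these counts do not say.

For this pair the rule is off by 1.9 kcal/mol, a miss outside the 1.5 kcal/mol that covers eight pairs in ten; the ranking is the same both times: the ethyl member lies lower at B3LYP-D3(BJ)/def2-SVP and at B3LYP-D3(BJ)/def2-TZVP.

How often such an estimate holds was counted on some computed cases of the class; for further cases it may hold less often.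

With the geometries unchanged, a better level, ωB97M-V/def2-TZVP, gives reaction energies of -35.0 kcal/mol for the ethyl member and -32.3 kcal/mol for the trifluoromethyl member.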